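Start with what the forecaster could see, and what was kept from it. It had the drawn molecules, the bonds that change, the level and the medium; it had no number from the calculation. You are in the same seat for a moment, so look at the reaction: `C[C:9](=[CH2:6])[C:8](F)=[CH2:5].C[CH:2]=[O:4]>>C[C:9]1=[C:8](F)[CH2:5][O:4][C@H:2](C)[CH2:6]1`. To fix the names, partner A is `[CH2:6]=[C:9](C)[C:8](=[CH2:5])F`, which bears C5, C6, C8 and C9, and partner B is `C[CH:2]=[O:4]`, which bears C2 and O4. What has to happen? C6-C2 forms and C5-O4 forms, and a six-membered ring with one oxygen atom results. In the drawn product the double bond stands between C9 and C8, where the reactant has a single bond, and C6-C9, C5-C8 and C2-O4 have dropped from double to single bonds. The methyl group of partner A stands on C9, next to C6, and the fluorine stands on C8, next to C5.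

How did the forecaster go on from there? The forecaster reasoned that the carbonyl carbon C2 is the electrophilic end of the aldehyde. It reasoned that the methyl group on C9 makes C6 the more nucleophilic terminus, so the carbon-carbon bond should be the further developed one at the saddle point. The forecaster thought that fluorine takes electron density from C5 (probably a mistake, as fluorine withdraws from C8 but gives π density to C5), and it expected the carbon-oxygen contact to be much the longer of the two. On the energy side, the forecaster judged a plain aldehyde without a catalyst to be a poor reaction partner. It expected a cost in entropy for bringing two molecules into one, to be added to the electronic barrier. The forecaster concluded that a saddle point with both new bonds still long would be early.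

Now to the calculation, one item at a time. What kind of saddle point is it? The six reacting atoms form a ring there, in the exo arrangement, and the path has a single stage. Take the carbon-carbon contact: the optimised structure has C6-C2 at 2.02 Å at the transition state. The forecast of 2.02 Å for C6-C2 is exactly the calculated value and counts as a hit. And the contact to oxygen? The same structure shows C5-O4 at 2.04 Å. For this second distance, the forecast of 2.65 Å for C5-O4 is 0.61 Å longer than the calculated value.

How far have the bonds come? You need a convention before that question can be answered: charges are IAO charges and bond orders are Wiberg bond orders in the IAO basis, at B3LYP-D3(BJ)/def2-SVP. By that count, C6-C2 stands at 49% of its change in bond order at the transition state, and C5-O4 stands at 36% of its change in bond order. Over the pair, the two forming bonds have made 42% of their change in bond order on average. As to where the saddle point lies along the path, the blind forecast that the transition state would be early does not hold: the transition state is central.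

The height of the barrier remains. One more convention: unless something else is named, an energy here is a free energy (harmonic, 1 M) at ωB97M-V/def2-TZVP on geometries from B3LYP-D3(BJ)/def2-SVP in the gas phase, and a barrier is counted from the separated molecules. You can look at the make-up of the electronic barrier: the 26.8 kcal/mol of electronic energy to distort partner A, the 15.6 kcal/mol of electronic energy to distort partner B and the electronic interaction energy of -18.2 kcal/mol between them add up to the barrier of 24.2 kcal/mol in electronic energy above the separated molecules at B3LYP-D3(BJ)/def2-SVP in the gas phase. Does a surrounding medium matter to it? In the continuum description, going from the gas phase to the SMD (solvation model based on density) continuum model of acetonitrile at B3LYP-D3(BJ)/def2-SVP, in electronic energy, moves the barrier, counted from the separated molecules, by 0.2 kcal/mol, which counts as about the same. Beyond the saddle point, the ring closure ends with a reaction energy in free energy (harmonic, 1 M) between the separate, relaxed molecules of the two sides at ωB97M-V/def2-TZVP//B3LYP-D3(BJ)/def2-SVP in the gas phase that comes to -9.5 kcal/mol. For the climb itself the calculation arrives at a 42.2 kcal/mol barrier in free energy (harmonic, 1 M) above the separated molecules at ωB97M-V/def2-TZVP//B3LYP-D3(BJ)/def2-SVP in the gas phase. Set against that number, the blind forecast of 38.0 kcal/mol for the barrier in free energy (harmonic, 1 M) above the separated molecules at ωB97M-V/def2-TZVP//B3LYP-D3(BJ)/def2-SVP in the gas phase lies 4.2 kcal/mol under the calculated value.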